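The bonds to make and break are named by the labels in `CO[B:1](OC)[CH2:5][C:4]#[CH:8].FC[CH:9]=[O:3]>>CO[B:1](OC)[O:3][C@@H:9](CF)[CH:8]=[C:4]=[CH2:5]`: C8-C9 and B1-O3 are made, and C5-B1 is broken. The step drawn here, read from left to right, is a propargylboration of an aldehyde, in which the far end of the triple bond takes the carbonyl carbon over a ring of six. The left side holds two molecules. One is a boronic ester, the dimethyl ester of propargylboronic acid: boron B1 is bonded to the methylene carbon C5, C5 to the alkyne carbon C4, and C4 by a triple bond to the terminal carbon C8, which carries one hydrogen. The other is fluoroacetaldehyde, with C9 as its carbonyl carbon and O3 as its carbonyl oxygen; C9 carries a hydrogen and a fluoromethyl group. The right side holds one molecule, a borate ester of an allenyl alcohol. B1 has one carbon and two oxygens around it on the left and three oxygens on the right. At the other end of the chain, C8-C9 forms and joins the terminal alkyne carbon to the carbonyl carbon. O3-C9 drops to a single bond, and O3 now links boron to C9. C4-C5 rises to a double bond. C8-C4, drawn triple on the left, is drawn double on the right, and C8, C4 and C5 make up the allene, with C5 as its methylene end. C9 is a stereocentre in the product, drawn as one configuration.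

The level is B3LYP-D3(BJ)/def2-SVP in the gas phase, for geometries and harmonic frequencies too; throughout this class two molecules become one; the two reaction energies told here are taken between the separate, relaxed molecules of the two sides, as the product side's energy less the reactant side's; 298.15 K, every species an ideal gas at 1 atm. For this step the calculation gives a reaction energy of -51.7 kcal/mol in electronic energy and of -36.1 kcal/mol in free energy: its correction is +15.6 kcal/mol. The entropy term alone comes to +12.5 kcal/mol: the product is one molecule where two moved and turned freely, and that motion is now vibration; the remaining +3.1 kcal/mol of the correction comes from zero-point energy and thermal enthalpy. Over all 22,021 computed steps in which two molecules become one, whatever their class, none larger than 28 non-hydrogen atoms, the median correction is +18.1 kcal/mol, four in five from +16.1 kcal/mol to +19.7 kcal/mol; a step of an unknown class can go by this: add 18.1 kcal/mol to its electronic reaction energy, give or take 2.0 kcal/mol. That count is mostly of cycloadditions, though, and a whole class of any kind can lie outside its margin, often at about 15 kcal/mol. In this one class 34 steps are counted: median correction +15.9 kcal/mol, four fifths of them between +14.8 kcal/mol and +16.7 kcal/mol; the step told here stands inside that range. Knowing the class sharpens the estimate: add 15.9 kcal/mol to the electronic reaction energy of a further step to reach the one in free energy, margin 1.1 kcal/mol (how far that range reaches from its median); both margins are on the correction between the two kinds of energy, neither on the level's own error. This step by the coarser rule: -33.6 kcal/mol, against -36.1 kcal/mol from the calculation, a gap of 2.5 kcal/mol, outside that rule's margin of 2.0 kcal/mol. With the class known, -51.7 kcal/mol plus 15.9 kcal/mol comes to -35.8 kcal/mol, which leaves 0.3 kcal/mol to the computed -36.1 kcal/mol, inside the class's margin of 1.1 kcal/mol; on this step the class's rule is the closer of the two.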